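At the reactant end of the path, before any bond has started to change, the two molecules share no bond, and the whole change as drawn reads `COC(=O)[CH:1]=[N+:2]=[N-:8].CS(=O)(=O)/[N:9]=[CH:7]/C>>COC(=O)[C@@H:1]1[N:2]=[N:8][N:9](S(C)(=O)=O)[C@@H:7]1C`. The step drawn here, read from left to right, is a 1,3-dipolar cycloaddition of a diazo compound to an imine.

The diazo compound `COC(=O)[CH:1]=[N+:2]=[N-:8]` has a chain of three atoms, C1, N2 and N8, drawn with a double bond from C1 to N2 and another from N2 to N8. The formal charges stand on the nitrogens: plus on the central N2, minus on the terminal N8. C1 bears one hydrogen and a methyl ester group, attached through the carbonyl carbon of the ester, so a carbonyl group stands directly next to this reacting carbon. Neither N2 nor N8 carries a substituent. The imine `CS(=O)(=O)/[N:9]=[CH:7]/C` brings the double bond C7-N9. C7 bears one hydrogen and a methyl group. N9 bears a methanesulfonyl group, attached through its sulfur atom, which also carries two oxygens and a methyl group.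

Two bonds form in this step. C1-C7 joins the diazo carbon to the imine carbon, and N8-N9 joins the terminal nitrogen of the diazo compound to the imine nitrogen. C1-N2 drops to a single bond, and C7-N9 drops to a single bond. N2-N8 is drawn as a double bond on both sides of the arrow. No bond breaks as drawn, and every atom of both molecules stays in the product `COC(=O)[C@@H:1]1[N:2]=[N:8][N:9](S(C)(=O)=O)[C@@H:7]1C`. That product is a ring of five atoms: C1 is bonded to N2, N2 to N8, N8 to N9, N9 to C7, and C7 to C1. It carries no formal charge. C1 keeps its hydrogen and its ester group, C7 keeps its hydrogen and its methyl group, and N9 keeps its methanesulfonyl group. C1 and C7 each go from three bonded neighbours to four, and each is drawn as a stereocentre. N9 goes from two bonded neighbours to three, and N8 from one to two.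

Energies are electronic, at B3LYP-D3(BJ)/def2-SVP in the gas phase, counted from the complex of the two partners; how far a bond has come means the share made of its change in Wiberg bond order between the path's two ends. 20.9 kcal/mol up to the saddle point, -2.8 kcal/mol from end to end of the path. The saddle point has C1-C7 at 1.93 Å (bond order 0.53) and N8-N9 at 2.39 Å (bond order 0.23). At the saddle point the two forming bonds have come 38% of their way on the mean; its class, 53 steps computed alike, has a median of 37%, with eight of ten from 33% to 41%: this step lies inside that span. Up to a reaction energy of -14.6 kcal/mol, their median, these steps make up the more downhill half, with saddle points at a median of 34%; the other half at 40%: in this class the bonds have come less far at the saddle points of the more downhill steps; this step is of the less downhill half. Its class beside two others computed alike, in the order of their median reaction energies; each gives that median and the median of how far the bonds have come at the saddle points: a 1,3-dipolar cycloaddition of a diazo compound to an alkyne, 249 steps: -44.3 kcal/mol, 26%; this step's class, 53 steps: -14.6 kcal/mol, 37%; an uncatalysed transfer of two hydrogens from an alcohol to an imine, 76 steps: +3.8 kcal/mol, 52%. Over the steps of this step's class the bond in C1-C7's place is the further along at the saddle point in 60 of every 100, the one in N8-N9's place in 0; in 40 the two are level or no call can be made; in this step C1-C7 is the further along. Eight of ten or more of the steps of this step's class keep within 4 points of its median; allow for as much on a next step of the class; less far the more downhill that next step is.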